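`F[C:7]([CH:2]=[CH2:4])=[CH2:1].N#Cc1cccc([CH:8]=[O:9])c1`

Fluorine sits on C7, which also bears the methylene end C1 and is joined through C2 to the second methylene end, C4. In the other molecule the aldehyde carbon C8, double-bonded to O9, stands on a benzene ring with a cyano group in the meta position. The reaction as drawn is `F[C:7]([CH:2]=[CH2:4])=[CH2:1].N#Cc1cccc([CH:8]=[O:9])c1>>N#Cc1cccc([C@H:8]2[CH2:4][CH:2]=[C:7](F)[CH2:1][O:9]2)c1`.

As drawn, from left to right, this step is a hetero-Diels-Alder reaction of a diene with a heterodienophile.

What must change? C4-C8 and C1-O9 form; C2-C7 rises to a double bond; C4-C2, C7-C1 and C8-O9 drop to single bonds. The product holds a six-membered ring of O9, C1, C7, C2, C4 and C8.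

What might such a step cost? The forecaster reasoned that the cyano group would make this aldehyde a better partner than a plain benzaldehyde. The forecaster judged an aldehyde a poor partner next to an alkene with strong acceptors. The diene would also have to adopt its less stable cisoid shape, and the fluorine was thought to give no help. The forecaster concluded that the step should be demanding.

And what might it release? The forecaster reasoned that trading the carbonyl pi bond for a carbon-oxygen single bond should pay less than the all-carbon case. The forecaster argued that the aldehyde would also lose its conjugation with the ring. The forecaster concluded that the step should be exothermic, with both costs trimming the gain.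

How high is the barrier, then? Throughout, the level is ωB97M-V/def2-TZVP//B3LYP-D3(BJ)/def2-SVP in the gas phase, the energies are given in electronic energy and a barrier is counted from the separated molecules, unless something else is named. The saddle point on this path is endo, and its reacting atoms form a ring of six atoms. The calculation finds a barrier of 28.0 kcal/mol at ωB97M-V/def2-TZVP//B3LYP-D3(BJ)/def2-SVP in the gas phase, in electronic energy, above the separated molecules. The blind forecast of 28.0 kcal/mol for the barrier in electronic energy above the separated molecules at ωB97M-V/def2-TZVP//B3LYP-D3(BJ)/def2-SVP in the gas phase proved exactly right, which counts as a hit.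

From where is that climb counted? A second starting point is the complex that the two partners form. From there the same saddle point presents a barrier of 30.9 kcal/mol at ωB97M-V/def2-TZVP//B3LYP-D3(BJ)/def2-SVP in the gas phase, in electronic energy, above the complex of the two partners. Counted from the complex of the two partners the barrier in electronic energy at B3LYP-D3(BJ)/def2-SVP in the gas phase is 4.2 kcal/mol higher than counted from the separated molecules. One caution: in a basis of this size each partner borrows the other's basis functions once the two are close, which lowers the complex and the transition state by a few kcal/mol against the separated molecules (basis-set superposition).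

What do other levels make of the same geometries? The barrier in electronic energy above the separated molecules in the gas phase, always with the saddle point and the minima on both sides as optimised at B3LYP-D3(BJ)/def2-SVP, comes to 22.5 kcal/mol at B3LYP-D3(BJ)/def2-SVP, 26.5 kcal/mol at M06-2X/6-311+G(d,p), 24.5 kcal/mol at M06-2X/6-31G(d), 25.8 kcal/mol at ωB97X-D/def2-SVP and 28.0 kcal/mol at ωB97M-V/def2-TZVP. Set against the geometries' own level, in electronic energy in the gas phase, the change from B3LYP-D3(BJ)/def2-SVP to M06-2X/6-31G(d)//B3LYP-D3(BJ)/def2-SVP raises the barrier, counted from the separated molecules, by 2.0 kcal/mol. Next, in electronic energy in the gas phase, the change from B3LYP-D3(BJ)/def2-SVP to ωB97X-D/def2-SVP//B3LYP-D3(BJ)/def2-SVP raises the barrier, counted from the separated molecules, by 3.3 kcal/mol. The third comparison runs the same way: in electronic energy in the gas phase, the change from B3LYP-D3(BJ)/def2-SVP to M06-2X/6-311+G(d,p)//B3LYP-D3(BJ)/def2-SVP raises the barrier, counted from the separated molecules, by 4.0 kcal/mol.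

Where does the step lead? The path ends on a -19.9 kcal/mol reaction energy at ωB97M-V/def2-TZVP//B3LYP-D3(BJ)/def2-SVP in the gas phase, in electronic energy, between the minima at the two ends of the path. A second figure is a -17.1 kcal/mol reaction energy at B3LYP-D3(BJ)/def2-SVP in the gas phase, in electronic energy, between the minima at the two ends of the path. A third is a -24.0 kcal/mol reaction energy at ωB97M-V/def2-TZVP//B3LYP-D3(BJ)/def2-SVP in the gas phase, in electronic energy, between the separate, relaxed molecules of the two sides. The blind forecast of -15.0 kcal/mol for the reaction energy in electronic energy between the separate, relaxed molecules of the two sides at ωB97M-V/def2-TZVP//B3LYP-D3(BJ)/def2-SVP in the gas phase proved 9.0 kcal/mol too high.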